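Two molecules stand on the left. In `CC[CH:1]=[N+:7]=[N-:5]` an ethyl group and one hydrogen sit on C1, and C1 is joined to N7, which carries the formal positive charge; N7 is joined in turn to the terminal N5, which carries the formal negative charge. In `CC(C)[C:4]#[C:3]C` the two reacting carbons are the ends of a triple bond: an isopropyl group sits on C4 and a methyl group on C3. Each end of the triple bond carries one alkyl group and no hydrogen.

The step as drawn is `CC[CH:1]=[N+:7]=[N-:5].CC(C)[C:4]#[C:3]C>>CC[C@@H:1]1[N:7]=[N:5][C:3](C)=[C:4]1C(C)C`.

The step drawn here, read from left to right, is a 1,3-dipolar cycloaddition of a diazo compound to an alkyne.

Reading the two sides against each other, C1 finds a new partner in C4, and N5 finds a new partner in C3. C1-C4 forms and N5-C3 forms, and these two new bonds close a ring made of C1, N7, N5, C3 and C4. The ethyl group stays on C1, the isopropyl group on C4 and the methyl group on C3. C1-N7 drops to a single bond. C4-C3, drawn triple on the left, is drawn double in the ring.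

What the drawing leaves open is the energy along the way and the place of the transition state on it. Energies are given in electronic energy at B3LYP-D3(BJ)/def2-SVP in the gas phase and a barrier is counted from the complex of the two partners, unless something else is named. Throughout, bond orders are Wiberg bond orders in the IAO basis and charges are IAO charges. Take the pairs C1 and C4, and N5 and C3: how far apart do they stand, what bond orders do they have, and what is the energy near the start of the stretch in which the bonds change? 2% into the stretch of the path in which the bonds change, the electronic energy at B3LYP-D3(BJ)/def2-SVP in the gas phase stands at 11.6 kcal/mol above the complex of the two partners; C1-C4 is 2.66 Å long (bond order 0.06), N5-C3 is 2.63 Å long (0.05).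

The path has a single stage. How high is the barrier over it? The calculation gives an 18.5 kcal/mol barrier at B3LYP-D3(BJ)/def2-SVP in the gas phase, in electronic energy, above the complex of the two partners. Beside it stands a 20.5 kcal/mol barrier at ωB97M-V/def2-TZVP//B3LYP-D3(BJ)/def2-SVP in the gas phase, in electronic energy, above the complex of the two partners.

Where on the path, then, does the transition state lie? The transition state comes at 32% of the stretch of the path in which the bonds change.

And what is the state of the forming bonds C1-C4 and N5-C3 at that saddle point, counted in bond order? At the transition state the two forming bonds stand, on average, at 25% of their change in bond order; under 40% counts as early and over 60% as late, so it is early; the per cent of the stretch measures something else, the place on the way.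

Back to the same four atoms, C1, C4, N5 and C3, this time near the close of the stretch. What lengths and bond orders do C1-C4 and N5-C3 show there, and where does the energy stand? 96% into the stretch of the path in which the bonds change, the electronic energy at B3LYP-D3(BJ)/def2-SVP in the gas phase stands at 35.4 kcal/mol below the complex of the two partners; C1-C4 is 1.58 Å long (bond order 0.96), N5-C3 is 1.59 Å long (0.96). At 96% of that stretch the path is not yet at its end: the energy there lies 12.8 kcal/mol above the minimum at the product end of the path. The step as computed has a -48.2 kcal/mol reaction energy at B3LYP-D3(BJ)/def2-SVP in the gas phase, in electronic energy, between the minima at the two ends of the path.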